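In `Brc1ccc([CH2:9][CH2:6][O:7][CH:5]=[O:2])cc1>>[OH:2][CH:5]=[O:7].Brc1ccc([CH:9]=[CH2:6])cc1`, H9-O2 has to be made, and H9-C9 and C6-O7 have to be broken. The step drawn here, read from left to right, is an ester pyrolysis (syn elimination of an acid from a carboxylic or carbonic ester).

What are the molecules? The reactant `[O:2]=[CH:5][O:7][CH2:6][CH2:9]c1ccc(Br)cc1` is a formate ester. Its formyl carbon C5 carries a double bond to O2, a single bond to O7 and one hydrogen of its own. O7 links C5 to a chain of two carbons. C6 carries O7 and two hydrogens, and C9 carries H9, a second hydrogen and a benzene ring. Bromine stands on that ring, para to the carbon that bears C9. The products are formic acid, `O=CO`, and a styrene, `C=Cc1ccc(Br)cc1`, with the bromine still para on its ring.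

Where does the hydrogen go? H9 leaves C9 and ends on O2, the carbonyl oxygen of the ester. The break at C6-O7 separates the formyl part from the chain, and the two products part there.

What happens to the remaining bonds among the reacting atoms? C9-C6 rises to a double bond, which gives the styrene its vinyl group, with C6 as the methylene end. O7-C5 rises to a double bond, and C5-O2 drops to a single bond. O7 is now the carbonyl oxygen of the acid, and O2 bears the former H9 as its hydroxyl oxygen. C5 keeps its hydrogen throughout.

Which atoms take part at the saddle point? There H9, C9, C6, O7, C5 and O2 form a ring of six atoms.

Geometries from B3LYP-D3(BJ)/def2-SVP; on them electronic energies in the gas phase, barriers from the reactant at its lowest located minimum. Between B3LYP-D3(BJ)/def2-SVP and ωB97M-V/def2-TZVP this step's barrier moves by +4.5 kcal/mol: from 45.8 kcal/mol to 50.3 kcal/mol. Over 151 steps of the class, computed alike, that change has a median of +4.6 kcal/mol; its middle eight tenths run from +3.5 kcal/mol to +6.4 kcal/mol: this step lies inside that span. A next step of this class computed alike: its barrier at B3LYP-D3(BJ)/def2-SVP plus the class's median, give or take 1.8 kcal/mol, is what to expect at ωB97M-V/def2-TZVP: it held in eight of ten or more of these steps. On this step itself 45.8 kcal/mol with the median added gives 50.4 kcal/mol, 0.1 kcal/mol from the 50.3 kcal/mol at ωB97M-V/def2-TZVP: within that allowance; with nothing added the two barriers lie 4.5 kcal/mol apart; this step is itself among the 151 steps counted.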